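Put yourself in the seat of somebody who has only the two drawings, `[H]/[C-:8]=[N+:5]1\[CH2:2]CN1` and `[CH:8]1=[N:5]NC[CH2:2]1`, and no computer. The forecaster thought at once of a migration of a saturated carbon from a positively charged nitrogen to the carbon next to it. Read the drawing with me. N5 sits in a four-membered ring and carries a formal positive charge. Outside the ring, C8 is double-bonded to N5 and carries a formal negative charge. C2 is the ring methylene attached to N5. Two bonds change: C2-N5 breaks and C2-C8 forms. The product is a five-membered ring with no formal charges, and the nitrogen that bears hydrogen stays bonded to N5 throughout.

How would the reasoning go from there? The forecaster reasoned that opening the small ring and cancelling the two formal charges should release a great deal of energy. From that it inferred that the transition state should lie on the reactant side. The forecaster pictured C2-N5 as stretched only part of the way, and it expected C2-C8 to be still a long contact. The forecaster argued that the migrating carbon would need to travel only a short arc over N5. What about the height of the climb? The forecaster judged that shifts of an alkyl group of this kind should be costly in themselves, but it thought that the opening of the ring and the loss of the charges would make this one accessible.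

Now to the calculation, geometry before energy. The path runs in one stage, and the saddle point has a single imaginary frequency of 708i cm-1. Where does the forming bond stand there? The optimised structure has a C2-C8 distance of 1.98 Å at the transition state. The forecast of 2.25 Å for C2-C8 is 0.27 Å longer than the calculated value. And the breaking bond? It starts from a C2-N5 distance of 1.50 Å at the reactant end of the path, and at the saddle point you find a C2-N5 distance of 1.78 Å at the transition state. On this second distance, the forecast of 1.95 Å for C2-N5 is 0.17 Å longer than the calculated value.

Lengths are one way to ask how far the bonds have come; bond orders are another. A word on conventions: charges are IAO charges and bond orders are Wiberg bond orders in the IAO basis, at B3LYP-D3(BJ)/def2-SVP. At the saddle point you meet a bond order of 0.40 for C2-C8 at the transition state and a bond order of 0.61 for C2-N5. Counted as progress, the two forming and breaking bonds have made 35% of their change in bond order on average. As to where that puts the saddle point along the path, the blind forecast that the transition state would be early holds: the transition state is early.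

That leaves the energies, and you need to know how they are counted: unless something else is named, an energy here is an electronic energy at M06-2X/def2-TZVP on geometries from B3LYP-D3(BJ)/def2-SVP in the gas phase, and a barrier is counted from the minimum at the reactant end of the path. How much energy is released from end to end? The computed path has a reaction energy of -64.6 kcal/mol in electronic energy between the minima at the two ends of the path at M06-2X/def2-TZVP//B3LYP-D3(BJ)/def2-SVP in the gas phase. How high is the climb? The geometry level itself yields a barrier in electronic energy above the minimum at the reactant end of the path at B3LYP-D3(BJ)/def2-SVP in the gas phase that comes to 50.5 kcal/mol. A second functional on the same geometries leads to a barrier in electronic energy above the minimum at the reactant end of the path at ωB97M-V/def2-TZVP//B3LYP-D3(BJ)/def2-SVP in the gas phase that comes to 44.3 kcal/mol. The third functional arrives at a barrier in electronic energy above the minimum at the reactant end of the path at M06-2X/def2-TZVP//B3LYP-D3(BJ)/def2-SVP in the gas phase that comes to 45.3 kcal/mol. For this height, the blind forecast of 22.0 kcal/mol for the barrier in electronic energy above the minimum at the reactant end of the path at M06-2X/def2-TZVP//B3LYP-D3(BJ)/def2-SVP in the gas phase lies 23.3 kcal/mol under the calculated value.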